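Which atoms close the ring in which the bonds change? The reaction as drawn is `CO[B:6](OC)[CH2:7][CH:1]=[CH2:4].CC[CH:9]=[O:2]>>CC[C@H:9]([CH2:4][CH:1]=[CH2:7])[O:2][B:6](OC)OC`. At the saddle point the reacting atoms form a ring of six atoms, a boat, and that ring runs from B6 to C7, C1, C4, C9 and O2 and back to B6.

What is the molecule on the boron side? It is the dimethyl ester of allylboronic acid. B6 carries two methoxy groups and the allyl chain, which is attached through C7. C7 is a methylene carbon joined to C1. C1 bears one hydrogen and has a double bond to C4, and C4 is the methylene end of the chain.

What is the other molecule? It is propanal. C9 is the aldehyde carbon: it bears one hydrogen and an ethyl group, and it has a double bond to the oxygen O2.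

The step drawn here, read from left to right, is an allylboration of an aldehyde.

Which bonds form? Two do. C4-C9 is a new bond between the methylene end of the allyl chain and the aldehyde carbon. B6-O2 is a new bond between boron and the aldehyde oxygen.

Which bond breaks? One does: C7-B6 breaks, and the allyl chain leaves boron.

What happens to the bonds between those three? C1-C7 rises to a double bond. C4-C1 drops to a single bond. O2-C9 drops to a single bond. The carbon-carbon double bond of the chain thus stands between C1 and C7 in the product, and C7 has become the methylene end.

What does the product look like? The two molecules have become one. B6 carries O2 and the two methoxy groups, so boron is bonded to three oxygens and to no carbon. C9 bears one hydrogen, the ethyl group, O2 and C4, and it is a stereocentre in the product as drawn. C4 is a methylene carbon between C9 and C1. The methoxy groups on B6 and the ethyl group on C9 stay as they are drawn on the left.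

A bond's progress is the share made of its change in Wiberg bond order from end to end of the path; the energies, electronic, in the gas phase, at B3LYP-D3(BJ)/def2-SVP, count from the complex of the two partners. The barrier comes to 14.5 kcal/mol, the reaction energy to -36.4 kcal/mol. The saddle point has C4-C9 at 2.25 Å (bond order 0.32), B6-O2 at 1.55 Å (bond order 0.70) and C7-B6 at 1.78 Å (bond order 0.65).

42%: so far, on the mean, the three forming and breaking bonds have come at the saddle point; over 67 steps of the class, computed alike, the median is 38%, and the middle eight tenths run from 29% to 45%: this step lies inside that span. These steps split at their median reaction energy, -36.4 kcal/mol: the more downhill half has its saddle points at a median of 34%, the other half at 43%: in this class the bonds have come less far at the saddle points of the more downhill steps; this step is of the more downhill half. Three classes computed alike, in the order of their median reaction energies, each with that median and with the median of how far the bonds have come at its saddle points: this step's own class, 67 steps: -36.4 kcal/mol, 38%; 66 steps of the kind a transfer of two hydrogens from formic acid to a carbonyl group, drawn as one step: -17.7 kcal/mol, 42%; 409 steps of the kind a retro-hetero-Diels-Alder loss of carbon dioxide from a 3,6-dihydro-2-pyranone to a diene: -0.4 kcal/mol, 53%. On a next step of this step's class allow for 9 points to either side of the class's median: eight of ten or more of its steps lie within that; less far the more downhill that next step is.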